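Take the reactant `CC(=O)[C@@H:6](C)[CH2:1][N+:5](C)(C)[O-:2]` and look at what sits on the reacting atoms. C6 carries an acetyl group, a methyl group and H6, and it is joined to C1, a methylene carbon. C1 is bonded to N5, which bears a formal positive charge and two methyl groups of its own. O2 sits on N5 as well, with a formal negative charge. What has to happen to reach `[CH2:1]=[C:6](C)C(C)=O` and `C[N:5](C)[OH:2]`? You can read that from the drawings: H6-O2 forms, H6-C6 breaks, C1-N5 breaks, and C6-C1 rises to a double bond. So the oxygen on N5 takes the hydrogen from C6, and the nitrogen departs from C1, all in the same step.

The saddle point of this step has the acetyl carbonyl group s-cis to the forming C6-C1 double bond. It and the minima on both sides were optimised at B3LYP-D3(BJ)/def2-SVP, and every other level you meet today is a single point on those structures. That leaves you with three questions. How high is the barrier? What is the energy of the products against the reactant? And how far do these numbers differ from level to level?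

Unless something else is named, an energy here is an electronic energy at B3LYP-D3(BJ)/def2-SVP in the gas phase, and a barrier is counted from the reactant at its lowest located minimum. For this step, the calculation gives a 9.5 kcal/mol barrier in electronic energy above the reactant at its lowest located minimum at B3LYP-D3(BJ)/def2-SVP in the gas phase. Beside that barrier stands a 4.8 kcal/mol reaction energy in electronic energy between the separate, relaxed molecules of the two sides at B3LYP-D3(BJ)/def2-SVP in the gas phase.

Now remove the dispersion term, and what do you have? On the same geometries you have an 8.4 kcal/mol barrier in electronic energy above the reactant at its lowest located minimum at B3LYP/def2-SVP//B3LYP-D3(BJ)/def2-SVP in the gas phase. The two sides of the step now stand at a -3.6 kcal/mol reaction energy in electronic energy between the separate, relaxed molecules of the two sides at B3LYP/def2-SVP//B3LYP-D3(BJ)/def2-SVP in the gas phase. At B3LYP-D3(BJ)/def2-SVP, in electronic energy, the D3(BJ) dispersion term raises the barrier, counted from the reactant at its lowest located minimum, by 1.1 kcal/mol.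

What comes out with another functional on that basis set? On those geometries you get a 10.3 kcal/mol barrier in electronic energy above the reactant at its lowest located minimum at ωB97X-D/def2-SVP//B3LYP-D3(BJ)/def2-SVP in the gas phase. Its partner for the whole step is a 6.6 kcal/mol reaction energy in electronic energy between the separate, relaxed molecules of the two sides at ωB97X-D/def2-SVP//B3LYP-D3(BJ)/def2-SVP in the gas phase. Set against B3LYP-D3(BJ)/def2-SVP, ωB97X-D/def2-SVP//B3LYP-D3(BJ)/def2-SVP moves the barrier, counted from the reactant at its lowest located minimum, by 0.8 kcal/mol, which counts as about the same, both in electronic energy in the gas phase.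

Stay with that functional and change the basis set. What then? On those geometries the answer is a 13.5 kcal/mol barrier in electronic energy above the reactant at its lowest located minimum at ωB97X-D/6-311+G(d,p)//B3LYP-D3(BJ)/def2-SVP in the gas phase. For the whole step you get a 5.4 kcal/mol reaction energy in electronic energy between the separate, relaxed molecules of the two sides at ωB97X-D/6-311+G(d,p)//B3LYP-D3(BJ)/def2-SVP in the gas phase. Set against B3LYP-D3(BJ)/def2-SVP, ωB97X-D/6-311+G(d,p)//B3LYP-D3(BJ)/def2-SVP raises the barrier, counted from the reactant at its lowest located minimum, by 4.1 kcal/mol, both in electronic energy in the gas phase.

One level remains, with a functional and a basis set you have not met yet today. On the same geometries, the calculation arrives at a 14.3 kcal/mol barrier in electronic energy above the reactant at its lowest located minimum at ωB97M-V/def2-TZVP//B3LYP-D3(BJ)/def2-SVP in the gas phase. The step as a whole comes out with a 5.1 kcal/mol reaction energy in electronic energy between the separate, relaxed molecules of the two sides at ωB97M-V/def2-TZVP//B3LYP-D3(BJ)/def2-SVP in the gas phase. Set against B3LYP-D3(BJ)/def2-SVP, ωB97M-V/def2-TZVP//B3LYP-D3(BJ)/def2-SVP raises the barrier, counted from the reactant at its lowest located minimum, by 4.8 kcal/mol, both in electronic energy in the gas phase.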